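`C[C:3](=O)[O:6]/[CH:8]=[C:5](/C1CCCC1)[C:1](C)=[O:4]`

The bond O4-C3 has to be made and the bond O6-C3 has to be broken in `C[C:3](=O)[O:6]/[CH:8]=[C:5](/C1CCCC1)[C:1](C)=[O:4]>>C[C:3](=O)[O:4]/[C:1](C)=[C:5](/C1CCCC1)[CH:8]=[O:6]`. As drawn, from left to right, this step is a 1,5-shift of an acyl group between the two oxygens of an enol ester of a 1,3-dicarbonyl compound.

In the reactant, C3 is the carbonyl carbon of an acetyl group. It bears a methyl group and a carbonyl oxygen, and its third neighbour is O6. O6 joins this acetyl group to C8, an alkene carbon that carries one hydrogen and stands in a double bond to C5. C5 carries no hydrogen: its other two substituents are a cyclopentyl group and C1. C1 is a ketone carbon, with a methyl group of its own and a double bond to O4. The molecule therefore holds two carbonyl groups of different kinds, the ester carbonyl at C3 and the ketone carbonyl at C1. The chain between the two oxygens reads O6, C8, C5, C1, O4, and C3 is bonded to one end of this chain on the left of the arrow and to the other end on the right.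

The new bond in the product is O4-C3, and O4 is now the ester oxygen, on C1. C1-C5 rises to a double bond, and O4-C1 drops to a single bond. C8-O6 rises to a double bond, and C5-C8 drops to a single bond. C8, still bearing its hydrogen, is now an aldehyde carbon. C1 keeps its methyl group, C5 keeps its cyclopentyl group, and C3 keeps its methyl group and its carbonyl oxygen.

Both barriers are electronic energies in the gas phase, counted from the reactant at its lowest located minimum, on geometries from B3LYP-D3(BJ)/def2-SVP. Between B3LYP-D3(BJ)/def2-SVP and B3LYP-D3(BJ)/def2-TZVP this step's barrier moves by -0.3 kcal/mol: from 18.6 kcal/mol to 18.3 kcal/mol. That move has a median of -0.1 kcal/mol in its class (208 steps computed alike) and runs from -0.5 kcal/mol to +0.7 kcal/mol in eight of ten: this step lies inside that span. The class's median move, -0.1 kcal/mol, is small: what counts on a next step of this class computed alike is the allowance: the barrier at B3LYP-D3(BJ)/def2-SVP with the median added came within 0.8 kcal/mol of the barrier at B3LYP-D3(BJ)/def2-TZVP in eight of ten or more of these steps. On this step itself 18.6 kcal/mol with the median added gives 18.5 kcal/mol, 0.2 kcal/mol from the 18.3 kcal/mol at B3LYP-D3(BJ)/def2-TZVP: within that allowance; taken as it is, the barrier at B3LYP-D3(BJ)/def2-SVP misses that at B3LYP-D3(BJ)/def2-TZVP by 0.3 kcal/mol; this step is itself among the 208 steps counted.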